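The ring of atoms in which the bonds change is read from the reaction as drawn: `C[C:3]#[N+:2][O-:7].N#CC[N:5]=[CH2:1]>>C[C:3]1=[N:2][O:7][CH2:1][N:5]1CC#N`. As drawn, from left to right, this step is a 1,3-dipolar cycloaddition of a nitrile oxide to an imine. That ring has five atoms, C3, N2, O7, C1 and N5, three of them from one reactant and two from the other. The nitrile oxide `C[C:3]#[N+:2][O-:7]` supplies C3, N2 and O7, with a triple bond between C3 and N2, a formal positive charge on N2 and a formal negative charge on O7. A methyl group stands on C3. The imine `[CH2:1]=[N:5]CC#N` supplies C1 and N5, joined by a double bond; C1 is a methylene end, and N5 bears a cyanomethyl group. Two new bonds form, C3-N5 and O7-C1, and they close the ring of the product `C[C:3]1=[N:2][O:7][CH2:1][N:5]1CC#N`. C3-N2 drops to a double bond, and N5-C1 drops to a single bond. No bond between labelled atoms is lost outright. The formal charges on N2 and O7 are gone on the product side. In this class two molecules become one; for both reaction energies the reactant side's energy is taken off the product side's: a difference between the separate, relaxed molecules of the two sides; the level is B3LYP-D3(BJ)/def2-SVP in the gas phase, for geometries and harmonic frequencies too. This step has an electronic reaction energy of -41.2 kcal/mol; with zero-point energy it stands at -36.7 kcal/mol: a correction of +4.5 kcal/mol. Zero-point energy is what vibrations hold even at absolute zero; one molecule made from two has more vibrations than the two had together. For the 22,029 computed steps of whatever class in which two molecules become one, the largest with 28 non-hydrogen atoms, the middle one of the corrections is +4.5 kcal/mol; four in five stay between +3.4 kcal/mol and +5.6 kcal/mol; a step of an unknown class can go by this: add 4.5 kcal/mol to its electronic reaction energy, give or take 1.1 kcal/mol. That count is mostly of cycloadditions, though, and a whole class of any kind can lie outside its margin. In this class by itself 74 steps are counted: a median correction of +4.1 kcal/mol, with four in five from +3.5 kcal/mol to +5.0 kcal/mol; this step lies inside that range. For a further step of the class: add 4.1 kcal/mol to its electronic reaction energy to obtain the one with zero-point energy; margin 0.9 kcal/mol, that range's farthest reach from its median; it is the correction's spread that the margin measures: how accurate the reaction energy is at this level is another matter. On this step the rule by the count of molecules gives -36.7 kcal/mol, which is the computed value to the tenth. By the class's rule the estimate is -41.2 kcal/mol plus 4.1 kcal/mol, or -37.1 kcal/mol: a gap of 0.4 kcal/mol to the computed -36.7 kcal/mol, inside that rule's margin of 0.9 kcal/mol; here the coarser rule comes nearer.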